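Start with what is drawn. The reactant `FC(F)(F)O[C@@H:8]1C[CH:6]=[CH:7][CH:4]=[CH:5]1` is a six-membered carbon ring. C8 is a saturated ring carbon that carries the hydrogen H8 and a trifluoromethoxy group through its oxygen. On one side C8 is joined to C5, on the other to an unlabelled methylene group, and that methylene group is joined to C6. Between C5 and C6 runs the diene: a double bond between C5 and C4, a single bond between C4 and C7, a double bond between C7 and C6.

In the product `FC(F)(F)O[C:8]1=[CH:5][CH:4]=[CH:7][CH2:6]C1` the hydrogen has changed its carbon. H8-C8 breaks and H8-C6 forms. C8-C5 rises to a double bond and C5-C4 drops to a single bond. C4-C7 rises to a double bond and C7-C6 drops to a single bond. The oxygen now sits on a carbon of the new diene, and C6 is saturated.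

What would one expect from these structures alone? The forecaster pictured a hydrogen handed across from one end of the diene system to the other in a cyclic array. The forecaster reasoned that no charge separates and that no intermediate could exist along the way, so the path should run as a single event over a single transition state. The forecaster thought that the two carbons are alike in character, so the loss of the old bond and the making of the new one should go hand in hand. The trifluoromethoxy group was expected to act nearly as a spectator. The forecaster argued that the trifluoromethyl group would pull away what the oxygen might lend. The forecaster judged that the two ends of the path should lie close in energy, so the transition state should stand midway with the hydrogen bridging both carbons. For the height, the forecaster reasoned from the cost of bringing the hydrogen across the ring and from the partial loss of conjugation, and it thought the functional would trim such a barrier slightly.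

Now to the computed path, with two conventions up front: energies are given in electronic energy at B3LYP-D3(BJ)/def2-SVP in the gas phase, unless something else is named, and a barrier is counted from the minimum at the reactant end of the path. Also, bond orders are Wiberg bond orders in the IAO basis and charges are IAO charges.

Look at the hydrogen near the reactant end of the path and ask which carbon owns it: at 6% of the stretch of the path in which the bonds change the electronic energy at B3LYP-D3(BJ)/def2-SVP in the gas phase is 18.8 kcal/mol above the minimum at the reactant end of the path, with H8-C6 at 1.99 Å (bond order 0.05), H8-C8 at 1.13 Å (0.84). The thing to watch from here on is the pair of distances from H8 to its two carbons. Near the product end the same two distances are worth reading again: at 93% of that stretch the energy is 18.5 kcal/mol, with H8-C6 at 1.13 Å (bond order 0.86), H8-C8 at 1.99 Å (0.05).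

Between these two points lies the top, and the transition state comes at 49% of the stretch of the path in which the bonds change. On its position, the blind forecast that the transition state would be central holds: judged by how far the bond changes have come, the transition state is central. The forecast that the two bonds would change together along the path holds: along the path H8-C8 and H8-C6 change together. As to the course of the path as a whole, the forecast that the path would run in one stage holds: the path runs in one stage.

How high is the top? The calculation gives a barrier in electronic energy above the minimum at the reactant end of the path at B3LYP-D3(BJ)/def2-SVP in the gas phase that comes to 41.4 kcal/mol. A single-point energy on the same geometries yields a barrier in electronic energy above the minimum at the reactant end of the path at ωB97M-V/def2-TZVP//B3LYP-D3(BJ)/def2-SVP in the gas phase that comes to 43.1 kcal/mol. For the height, the blind forecast of 36.0 kcal/mol for the barrier in electronic energy above the minimum at the reactant end of the path at B3LYP-D3(BJ)/def2-SVP in the gas phase was 5.4 kcal/mol too low.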